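A: Take the reaction as drawn, `CC[C@:4]1(C2CCCC2)[CH2:6][C:8](=O)[O:2]1>>CC[C:4](C1CCCC1)=[O:2].O=[C:8]=[CH2:6]`. C4 carries an ethyl group and a cyclopentyl group, and its other two bonds go to O2 and C6.

B: Four different neighbours on one carbon, then, and the drawing marks C4 as a stereocentre. What stands next to it?

A: On one side is C6, a methylene group with two hydrogens, bonded to C4 and to C8. On the other side is O2, the ring oxygen, bonded to C4 and to C8. C8 is a carbonyl carbon, and its oxygen bears no label.

B: So C8 closes the ring. What size is it?

A: Four members: C4, C6, C8 and O2. With the carbonyl group on C8 and O2 in the ring, the molecule is a lactone.

B: And on the right of the arrow?

A: Two molecules. One is a ketone in which C4 keeps its ethyl and cyclopentyl groups and has O2 as its carbonyl oxygen. The other is ketene, made of C6, C8 and the oxygen that C8 carried all along.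

B: Which bonds must change to get from one side to the other?

A: C6-C4 breaks and O2-C8 breaks, and these are opposite edges of the ring. C6-C8 rises to a double bond, and C4-O2 rises to a double bond. No hydrogen changes its carbon, and the ethyl and cyclopentyl groups keep all their own bonds.

B: C4 goes from four neighbours to three, and C8 from three to two. How high is the climb for all this?

A: No structure was relaxed in a solvent: each number there rests on single points at the gas-phase geometries and is set against the gas phase; energies are electronic, at B3LYP-D3(BJ)/def2-SVP, the barrier counted from the minimum at the reactant end of the path; 0.5 kcal/mol or less counts as about the same. For this ring cleavage the calculation finds a barrier of 49.7 kcal/mol in the gas phase.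

B: In the conductor-like model acetonitrile lowers the barrier by 0.1 kcal/mol and toluene leaves it unchanged to the tenth of a kcal/mol: both count as about the same as in the gas phase.

A: In SMD acetonitrile leaves the barrier unchanged to the tenth of a kcal/mol and toluene raises it by 0.2 kcal/mol: both count as about the same as in the gas phase.

B: For each solvent the two continuum models, the conductor-like one and SMD, give barriers within 0.5 kcal/mol of each other.

A: The charges are IAO charges. The labelled atoms are the ring atoms C4, C6, C8 and O2 as drawn, and at them C6-C4 and O2-C8 break while C6-C8 and C4-O2 rise to double bonds.

B: The labelled atoms bear 0.22 e more charge, whatever its sign, at the transition state than at the reactant end of the path.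

A: Of every 100 steps computed alike whose labelled atoms bear over 0.10 e more charge, signs aside, at the transition state, acetonitrile in the conductor-like model lowers the barrier in 71, leaves it about the same in 20 and raises it in 9: this step is one of the 20 with about the same barrier; in SMD acetonitrile leaves this step's barrier about the same.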